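Start at the reactant end of the path, where every bond still stands as drawn. There are two small molecules. One is the imine `C[C:9]([CH3:5])=[NH:6]`: its carbon C9 is double-bonded to the nitrogen N6 and carries two methyl groups, and one of those methyls, C5, holds the hydrogen H5. The other is the alkene `[CH2:4]=[CH:2]CN`: C4 is the terminal carbon of the double bond, C2 is the inner one, and C2 carries the aminomethyl side chain.

The reaction as drawn is `C[C:9](=[NH:6])[CH3:5].NC[CH:2]=[CH2:4]>>C[C:9]([NH:6][CH:2](CN)[CH3:4])=[CH2:5]`.

I read a scheme by ticking off atoms, so that is how I go through this one. H5 has left C5 and now sits on C4, which has become a methyl group. N6 is now joined to C2. So two bonds form, C4-H5 and C2-N6, and one breaks, C5-H5. C5-C9 rises to a double bond. C9-N6 drops to a single bond, and C2-C4 drops to a single bond as well. The amino group on the side chain appears in none of these changes, and neither does the second methyl on C9. What comes out is `[CH2:5]=[C:9](C)[NH:6][CH:2]([CH3:4])CN`, with the nitrogen standing between C9 and C2.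

That leaves four things open for anyone thinking of trying this. How high is the climb? Where on the path does the transition state lie? Does the path run in one go, or does it stop at an intermediate? And do the bonds change together or one after the other?

For the numbers that come next, energies are given in electronic energy at B3LYP-D3(BJ)/def2-SVP in the gas phase, unless something else is named, and a barrier is counted from the complex of the two partners. Likewise, bond orders are Wiberg bond orders in the IAO basis.

Keep three bonds in view along the way: the two new ones, C4-H5 and C2-N6, and the old one, C5-H5. 4% into the stretch of the path in which the bonds change, the electronic energy at B3LYP-D3(BJ)/def2-SVP in the gas phase stands at 15.0 kcal/mol above the complex of the two partners; C4-H5 is 2.05 Å long (bond order 0.04), C2-N6 is 2.38 Å long (0.07), C5-H5 is 1.11 Å long (0.90).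

Now go to the top of the climb. At the transition state the reacting atoms form a ring of six atoms: H5, C4, C2, N6, C9 and C5. Where does this top lie? The transition state lies at 47% of the stretch of the path in which the bonds change, and judged by how far the bond changes have come, the transition state is central.

How high is it? The saddle point comes out with a 35.5 kcal/mol barrier in electronic energy above the complex of the two partners at B3LYP-D3(BJ)/def2-SVP in the gas phase. Right beside it stands a 42.2 kcal/mol barrier in electronic energy above the complex of the two partners at ωB97M-V/def2-TZVP//B3LYP-D3(BJ)/def2-SVP in the gas phase.

Next comes the question of sequence, the one I care about when I draw the arrows. Does one of the three bonds run ahead of the others at the top? C4-H5 and C2-N6 are about equally far along at the transition state, and C5-H5 and C4-H5 are about equally far along at the transition state. Bond by bond along the stretch, C4-H5 is half changed at 48% of the stretch of the path in which the bonds change, C2-N6 is half changed at 50% of that stretch, and C5-H5 is half changed at 47% of that stretch.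

And does anything stop on the way? The path has a single stage.

Now look at the other side of the top, with the same three bonds in view: C4-H5, C2-N6 and C5-H5. 98% into the stretch of the path in which the bonds change, the electronic energy at B3LYP-D3(BJ)/def2-SVP in the gas phase stands at 2.1 kcal/mol above the complex of the two partners; C4-H5 is 1.10 Å long (bond order 0.91), C2-N6 is 1.58 Å long (0.93), C5-H5 is 2.01 Å long (0.04).

The point at 98% of that stretch is not the path's end: its energy stands 20.3 kcal/mol above the minimum at the product end of the path. The step as a whole comes out with a reaction energy of -18.2 kcal/mol in electronic energy between the minima at the two ends of the path at B3LYP-D3(BJ)/def2-SVP in the gas phase.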